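`Cl[C:3]#[N+:4][O-:1].FC(F)(F)[N:6]=[CH2:9]`

What does one chlorine on C3 do to a ring closure that otherwise stays exactly as it is? Start with the chloro member as drawn: `Cl[C:3]#[N+:4][O-:1].FC(F)(F)[N:6]=[CH2:9]>>FC(F)(F)[N:6]1[C:3](Cl)=[N:4][O:1][CH2:9]1`. For the hydrogen member, you take `C#[N+][O-]` in place of `[O-][N+]#CCl`, and the partner `C=NC(F)(F)F` stays untouched.

Now read the drawing. Two bonds form, C3-N6 and O1-C9, so a five-membered ring closes, C3-N4 drops from a triple to a double bond, and N6-C9 drops to a single bond. Where does the change sit? Right on C3, an atom that gains a bond in this step. The varied group is therefore attached directly to the reacting atoms, and it is the only difference between the two reactions. That leaves you with two questions. What happens to the barrier? And what differs between the two transition states, bond by bond?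

Take the energy question to begin with, and here is the convention for it: the level is ωB97M-V/def2-TZVP//B3LYP-D3(BJ)/def2-SVP in the gas phase and the energies are given in electronic energy, unless something else is named; a barrier is counted from the separated molecules. Swap hydrogen for chlorine, and in the calculation going from the hydrogen member to the chloro member lowers the barrier in electronic energy above the separated molecules at ωB97M-V/def2-TZVP//B3LYP-D3(BJ)/def2-SVP in the gas phase by 4.9 kcal/mol, from 11.9 kcal/mol to 7.0 kcal/mol.

Next, the transition states. You need one more convention here: bond orders are Wiberg bond orders in the IAO basis, at B3LYP-D3(BJ)/def2-SVP. Begin with C3-N6, the new bond on the atom that carries the varied group. How long is it? C3-N6 at the transition state of the chloro member, 2.15 Å, is longer than that bond at the transition state of the hydrogen member, 2.08 Å. Then turn to O1-C9, the new bond at the other end of the ring, and ask how evenly the two bonds are forming. The two members are about the same in the O1-C9 distance, the mean share of their change in bond order that the two forming bonds have made and the synchronicity, all at the transition state.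

Which new bond has come further within each member? At the transition state of the hydrogen member, C3-N6 and O1-C9 are about equally far along, and O1-C9 and C3-N6 are about equally far along at the transition state of the chloro member. Where on the path do these structures sit? The transition state is early in both members.

And where does each step end, at `FC(F)(F)N1C=NOC1` and at `FC(F)(F)N1CON=C1Cl`? For these two products, the reaction energy in electronic energy between the separate, relaxed molecules of the two sides at ωB97M-V/def2-TZVP//B3LYP-D3(BJ)/def2-SVP in the gas phase for the hydrogen member, -44.0 kcal/mol, is higher than that for the chloro member, -51.2 kcal/mol.

Now back to the opening question. Does the C3-N6 distance at the transition state go along with the barrier in this pair?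

In this pair the lower barrier in electronic energy above the separated molecules at ωB97M-V/def2-TZVP//B3LYP-D3(BJ)/def2-SVP in the gas phase goes with the longer C3-N6 distance at the transition state.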